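In the diazo compound `COC(=O)[C:8](C#N)=[N+:5]=[N-:7]`, the carbon C8 carries a methyl ester group and a cyano group and is joined to N5, which bears the formal positive charge; the terminal nitrogen N7 bears the formal negative charge. In the alkene `C[Se][CH:4]=[CH2:1]`, the methylseleno group sits on C4, while C1 is an unsubstituted methylene end. The product `COC(=O)[C@:8]1(C#N)[N:5]=[N:7][CH2:1][C@H:4]1[Se]C` is a ring of five atoms as drawn, in which the substituted carbon C8 is joined to the selenium-bearing C4 and the terminal nitrogen N7 to the methylene carbon C1.

Two bonds form: C8-C4 is a new bond, and N7-C1 is a new bond. The alkene bond C4-C1 drops to a single bond, and C8-N5 drops to a single bond as well. At the saddle point the reacting atoms form a ring of five atoms, with the ester carbonyl group s-trans to the reacting C8-N5 double bond. The saddle point and the minima on both sides were optimised at B3LYP-D3(BJ)/def2-SVP in the gas phase; every other level treated below is a single point on those structures.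

How high is the barrier of this cycloaddition, and how does the number depend on the level at which it is evaluated? A convention is needed before any value: energies are given in electronic energy at B3LYP-D3(BJ)/def2-SVP in the gas phase, unless something else is named, and a barrier is counted from the separated molecules. At the geometry's own level the step has a barrier of 14.1 kcal/mol in electronic energy above the separated molecules at B3LYP-D3(BJ)/def2-SVP in the gas phase. The accompanying quantity is a reaction energy of -23.0 kcal/mol in electronic energy between the separate, relaxed molecules of the two sides at B3LYP-D3(BJ)/def2-SVP in the gas phase.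

What do the other basis sets give when the name of the functional is kept? The first single point yields a barrier of 11.6 kcal/mol in electronic energy above the separated molecules at B3LYP-D3(BJ)/6-31G(d)//B3LYP-D3(BJ)/def2-SVP in the gas phase. Against the reference, in electronic energy in the gas phase, the change from B3LYP-D3(BJ)/def2-SVP to B3LYP-D3(BJ)/6-31G(d)//B3LYP-D3(BJ)/def2-SVP lowers the barrier, counted from the separated molecules, by 2.5 kcal/mol. The second single point yields a barrier of 17.6 kcal/mol in electronic energy above the separated molecules at B3LYP-D3(BJ)/def2-TZVP//B3LYP-D3(BJ)/def2-SVP in the gas phase. Here, in electronic energy in the gas phase, the change from B3LYP-D3(BJ)/def2-SVP to B3LYP-D3(BJ)/def2-TZVP//B3LYP-D3(BJ)/def2-SVP raises the barrier, counted from the separated molecules, by 3.5 kcal/mol. For the two sides of the step this level returns a reaction energy of -18.2 kcal/mol in electronic energy between the separate, relaxed molecules of the two sides at B3LYP-D3(BJ)/def2-TZVP//B3LYP-D3(BJ)/def2-SVP in the gas phase.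

What do the remaining three levels give for the same saddle point? One of them yields a barrier of 16.6 kcal/mol in electronic energy above the separated molecules at PBE0-D3(BJ)/def2-TZVP//B3LYP-D3(BJ)/def2-SVP in the gas phase. For this level, in electronic energy in the gas phase, the change from B3LYP-D3(BJ)/def2-SVP to PBE0-D3(BJ)/def2-TZVP//B3LYP-D3(BJ)/def2-SVP raises the barrier, counted from the separated molecules, by 2.4 kcal/mol. The next yields a barrier of 23.0 kcal/mol in electronic energy above the separated molecules at M06-2X/def2-TZVP//B3LYP-D3(BJ)/def2-SVP in the gas phase. In that case, in electronic energy in the gas phase, the change from B3LYP-D3(BJ)/def2-SVP to M06-2X/def2-TZVP//B3LYP-D3(BJ)/def2-SVP raises the barrier, counted from the separated molecules, by 8.9 kcal/mol. Its value for the two sides is a reaction energy of -23.6 kcal/mol in electronic energy between the separate, relaxed molecules of the two sides at M06-2X/def2-TZVP//B3LYP-D3(BJ)/def2-SVP in the gas phase. The remaining single point yields a barrier of 23.6 kcal/mol in electronic energy above the separated molecules at ωB97X-D/def2-TZVP//B3LYP-D3(BJ)/def2-SVP in the gas phase. As to its distance from the reference, in electronic energy in the gas phase, the change from B3LYP-D3(BJ)/def2-SVP to ωB97X-D/def2-TZVP//B3LYP-D3(BJ)/def2-SVP raises the barrier, counted from the separated molecules, by 9.5 kcal/mol.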